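`C=CC[N+:3](=[CH2:7])[O-:9].O=C/[CH:6]=[CH:8]/C(F)(F)F>>C=CC[N:3]1[CH2:7][C@@H:6](C=O)[C@H:8](C(F)(F)F)[O:9]1`

`CC[N+:3](=[CH2:7])[O-:9].O=C/[CH:6]=[CH:8]/C(F)(F)F>>CC[N:3]1[CH2:7][C@H:6](C=O)[C@@H:8](C(F)(F)F)[O:9]1`

The pair shown is made of two reactions of a single class: each time, from left to right as drawn, a 1,3-dipolar cycloaddition of a nitrone to an alkene.

The allyl member and the ethyl member differ on the left-hand side in one group: N3 bears an allyl group in the allyl member and an ethyl group in the ethyl member. Each left-hand side holds two molecules. One is the nitrone, with a double bond C7-N3 to a methylene carbon, C7, and with O9 singly bonded to N3; N3 carries a positive formal charge and O9 a negative one. The other, common to both members, is an alkene with a double bond C6-C8, a formyl group on C6 and a trifluoromethyl group on C8. Each right-hand side holds one molecule, a ring of five atoms in the sequence N3, C7, C6, C8, O9. The new bonds are C7-C6 and O9-C8. C7-N3 drops to a single bond, and C6-C8 drops to a single bond. The formal charges on N3 and O9 are gone. The changed group sits on N3 on both sides: on an atom whose bond to C7 changes, and next to C7 and O9, the atoms that gain the new bonds.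

Gas phase and electronic energy are common to the four reaction energies; either member's reaction energy is a difference between the separate, relaxed molecules of the two sides: right-hand side less left-hand side; lower means more negative or less positive, and a lower member is named only where the two differ by more than 1.0 kcal/mol; reactants and products keep the structures optimised at B3LYP-D3(BJ)/def2-SVP, at whichever level their energy is computed. The allyl member's reaction energy at B3LYP-D3(BJ)/def2-SVP amounts to -32.2 kcal/mol, the ethyl member's to -30.9 kcal/mol: a difference of 1.3 kcal/mol, and the allyl member lies lower. Taken at ωB97M-V/def2-TZVP, the reaction energy is -36.1 kcal/mol in the allyl member's case and -34.6 kcal/mol in the ethyl member's; the difference comes to 1.5 kcal/mol, and the lower value belongs to the allyl member. On paper, the ethyl member's reaction forwards and the allyl member's backwards add up to an exchange, whose energy is the ethyl member's reaction energy less the allyl member's. Between B3LYP-D3(BJ)/def2-SVP and ωB97M-V/def2-TZVP the shifts in reaction energy are -3.9 kcal/mol for the allyl member, -3.7 kcal/mol for the ethyl member; that takes the difference from +1.3 kcal/mol to +1.5 kcal/mol: a change of 0.2 kcal/mol. From 643 reactions of this class 534 pairs were formed and counted: 0.8 kcal/mol is the median size of a difference's change, 3.7 kcal/mol that of a reaction energy's shift; in eight pairs out of ten the change is 1.6 kcal/mol or less; a lower member is named at B3LYP-D3(BJ)/def2-SVP in 385 pairs; at ωB97M-V/def2-TZVP that member stays lower in 341, gives way in 1, and the call is too close in 43; this pair is one of the pairs counted for the class. On a further pair from this class, no correction is applied: the difference at B3LYP-D3(BJ)/def2-SVP is taken over at ωB97M-V/def2-TZVP, and eight times out of ten that misses by 1.6 kcal/mol or less; the lower member stays the lower in 341 of 385 pairs that can be ranked; single reaction energies are shifted at least twice as much, 3.7 kcal/mol against 0.8 kcal/mol in the median; what is measured is the change of level, not the error of either level. Held against that rule, this pair's difference changes by 0.2 kcal/mol, within the rule's 1.6 kcal/mol; and the allyl member keeps the lower reaction energy from B3LYP-D3(BJ)/def2-SVP to ωB97M-V/def2-TZVP.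

How often such an estimate holds was counted on some computed cases of the class; for further cases it may hold less often.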